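Let us begin with what stands on the board: the azide `CC[N:1]=[N+:8]=[N-:5]` and the ring ketone `CO[C:9]1=[CH:3]CCC1=O`. On the azide, N1 carries the ethyl group, N8 is the central nitrogen and N5 is the bare terminal nitrogen. On the ketone, C9 carries the methoxy group and is bonded to the carbonyl carbon, while C3 carries one hydrogen and a ring methylene group. The double bond joins C9 to C3, and these two carbons are what the azide has to reach.

The azide can meet that double bond in two ways. Path 1 is drawn as `CC[N:1]=[N+:8]=[N-:5].CO[C:9]1=[CH:3]CCC1=O>>CC[N:1]1[N:8]=[N:5][C@@H:3]2CCC(=O)[C@:9]12OC`. Here N1-C9 forms and N5-C3 forms. Path 2 is drawn as `CC[N:1]=[N+:8]=[N-:5].CO[C:9]1=[CH:3]CCC1=O>>CC[N:1]1[N:8]=[N:5][C@:9]2(OC)C(=O)CC[C@H:3]12`. Here N1-C3 forms and N5-C9 forms. On both paths C9-C3 drops to a single bond and N1-N8 drops to a single bond. At either transition state the reacting atoms form a ring of five atoms.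

Which way should the azide turn? The forecaster reasoned that N1 would be the nucleophilic end of the azide and that N5 would be the electrophilic end. It reasoned that the carbonyl group would make C3 the electrophilic carbon and that C9 would pair with N5. The forecaster mistakenly thought that the methoxy group would reinforce this polarization, whereas a π donor on C9 pushes electron density onto C3 and so opposes the carbonyl group. It argued that path 1 would push the ethyl group on N1 against the methoxy and carbonyl groups at C9. The forecaster expected that path 2 would have the lower barrier by a clear gap.

The level is ωB97M-V/def2-TZVP//B3LYP-D3(BJ)/def2-SVP in the gas phase, the energies are given in electronic energy and a barrier is counted from the separated molecules, unless something else is named. For the two barriers, the blind forecast that path 2 would have the lower barrier does not hold: the barrier in electronic energy above the separated molecules at ωB97M-V/def2-TZVP//B3LYP-D3(BJ)/def2-SVP in the gas phase on path 1, 19.6 kcal/mol, and that on path 2, 19.8 kcal/mol, are about the same. Set beside each other, the barrier in electronic energy above the separated molecules at ωB97M-V/def2-TZVP//B3LYP-D3(BJ)/def2-SVP in the gas phase of path 2 and that of path 1 lie 0.2 kcal/mol apart, which counts as about the same. Path 1 and path 2 lie too close to name a winner.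

So what do the two transition states look like? We fix our terms on the board: by bond order is meant the Wiberg bond order in the IAO basis, by charge the IAO charge, at B3LYP-D3(BJ)/def2-SVP. The transition state is early in both paths. We take path 1 on its own: N5-C3 has made 46% of its change in bond order at the transition state of path 1, and N1-C9 has made 27% of its change in bond order. Put as a plain statement about this saddle point, N5-C3 is further along than N1-C9 at the transition state of path 1. Now we move the marker to path 2, where N1 goes to C3 and N5 goes to C9. There, N1-C3 has made 43% of its change in bond order at the transition state of path 2, and N5-C9 has made 26% of its change in bond order.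

Next we write the charges beside the atoms. At the substituted nitrogen, the charge on N1 at the transition state of path 2, -0.18 e, is more positive than that at the transition state of path 1, -0.22 e. At the terminal nitrogen, the charge on N5 at the transition state of path 1, -0.21 e, and that at the transition state of path 2, -0.19 e, are about the same. The two ring carbons on path 1 carry 0.18 e on C9 at the transition state of path 1 and -0.17 e on C3. Those on path 2 carry -0.10 e on C3 at the transition state of path 2 and 0.12 e on C9.

We still have the far side of each saddle point to draw. The fused products are `CCN1N=N[C@@H]2CCC(=O)[C@@]21OC` on path 1 and `CCN1N=N[C@]2(OC)C(=O)CC[C@H]12` on path 2. For these two, the reaction energy in electronic energy between the separate, relaxed molecules of the two sides at ωB97M-V/def2-TZVP//B3LYP-D3(BJ)/def2-SVP in the gas phase on path 1, -27.5 kcal/mol, is lower than that on path 2, -25.4 kcal/mol. One remaining check uses the method behind the geometries: the barrier in electronic energy above the separated molecules at B3LYP-D3(BJ)/def2-SVP in the gas phase on path 1, 12.5 kcal/mol, and that on path 2, 12.5 kcal/mol, are about the same.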